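At the reactant end of the path, before any bond has started to change, there is one molecule: a five-membered ring of four carbon atoms and one sulfur atom. The step as drawn is `C[Si](C)(C)O[C:9]1=[CH:6][CH2:8][S:1](=O)(=O)[C@@H:2]1C>>C[Si](C)(C)O/[C:9](=[CH:2]\C)[CH:6]=[CH2:8].O=[S:1]=O`. The step drawn here, read from left to right, is a cheletropic loss of sulfur dioxide from a 3-sulfolene to a diene.

How is the ring built at this end? Going round it, C9 is double-bonded to C6, C6 is joined to C8, C8 to S1, S1 to C2, and C2 back to C9. S1 also carries two doubly bonded oxygen atoms.

What stands on the reacting atoms? C9 bears a trimethylsilyloxy group, attached through its oxygen. C2 bears a methyl group and one hydrogen, and it is drawn as a stereocentre. C6 carries one hydrogen. C8 carries two hydrogens and is the methylene carbon of the ring. S1 therefore has a methyl-bearing carbon on one side and a methylene carbon on the other, while the carbon with the silyloxy group stands next to C2 and C6.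

Which bonds are lost? C2-S1 breaks. C8-S1 breaks. These are the two bonds that break, and no new bond forms between atoms that were apart.

What happens in the carbon skeleton? C2-C9 rises to a double bond. C6-C8 rises to a double bond. C9-C6 drops to a single bond. The four carbon atoms stay linked as a chain, in the order C2, C9, C6, C8.

What are the two products? S1 leaves with both of its oxygen atoms as sulfur dioxide, `O=S=O`. The chain that remains is the diene `[CH2:8]=[CH:6]/[C:9](=[CH:2]/C)O[Si](C)(C)C`. The silyloxy group stays on C9, an inner carbon of the diene, and the methyl group stays on C2, an end carbon. C8 is the methylene end at the far side of the chain. The double bond at C2 is drawn with a defined geometry. One molecule at the reactant end of the path gives two molecules at the other end.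

At B3LYP-D3(BJ)/def2-SVP in the gas phase: electronic energies, counted from the minimum at the reactant end of the path; a bond's progress is the share made of its change in Wiberg bond order between the path's two ends. 16.0 kcal/mol up to the saddle point, -2.4 kcal/mol from end to end of the path. The saddle point in numbers: C2-S1 2.08 Å (bond order 0.50) and C8-S1 2.38 Å (bond order 0.33). There the two breaking bonds have come 46% of their way on the mean; in its class, 408 steps computed alike, the median is 54% and eight of ten lie between 50% and 58%: this step lies under the lower end of that span. Halved at the median of their reaction energies, +1.1 kcal/mol, these steps show a median of 54% at the saddle points of the half with the lower reaction energies and of 55% in the other half: within a point of each other: in this class the two halves do not part; this step is of the half with the lower reaction energies. Its class beside two others computed alike, in the order of their median reaction energies; each gives that median and the median of how far the bonds have come at the saddle points: a retro-Diels-Alder loss of dinitrogen from the bicyclic adduct of an azine and an alkene, 196 steps: -35.2 kcal/mol, 39%; a rearrangement of an isocyanide to a nitrile, 195 steps: -19.3 kcal/mol, 61%; this step's class, 408 steps: +1.1 kcal/mol, 54%. A next step of this step's class has 4 points to allow for around the class's median: eight of ten or more of its steps keep within that. With the geometries unchanged, a better level, ωB97M-V/def2-TZVP, gives this step a barrier of 30.2 kcal/mol and a reaction energy of +13.7 kcal/mol. In electronic energy the step is therefore uphill, not downhill. At ωB97M-V/def2-TZVP the median reaction energy for this step's class would be about +14 kcal/mol in place of +1.1 kcal/mol.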